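For the bonds to be made and broken, the drawn step `C[N:5](C)[C@@:6]1(CC2CCCC2)[N:3]=[N:8]1>>C[N:5](C)[C:6]CC1CCCC1.[N:3]#[N:8]` names C6-N3 and C6-N8 as the two that break, and it draws no new bond between atoms that start apart. As drawn, from left to right, this step is a loss of dinitrogen from a diazirine to a carbene. The reactant `C[N:5](C)[C:6]1(CC2CCCC2)[N:3]=[N:8]1` is built on a three-membered ring of C6, N3 and N8. N3 and N8 are joined to each other by a double bond, and each is joined to C6 by a single bond. Neither nitrogen of the ring carries a further substituent. C6 is the sole carbon of that ring, and it carries no hydrogen. Its two further substituents are a dimethylamino group, attached through N5, and a cyclopentylmethyl group, attached through its methylene carbon. Besides C6, N5 bears two methyl groups, and these stay on it throughout the step as drawn. N5-C6 is drawn as a single bond on both sides of the arrow. The cyclopentane ring stands one methylene carbon away from C6; none of its atoms carries a label, and none of its bonds is among those that change. No atom on either side is drawn with a formal charge. One molecule gives two products, and the three-membered ring is gone from both. In `[N:3]#[N:8]`, N3 and N8 are joined by a triple bond and bear nothing else. In `C[N:5](C)[C:6]CC1CCCC1`, C6 is the carbene carbon and bears two substituents, N5 and the methylene carbon. B3LYP-D3(BJ)/def2-SVP, gas phase, for energies, geometries and harmonic frequencies alike; in this class one molecule passes through the saddle point, and both barriers count from the reactant at its lowest located minimum. Zero-point energy is what a molecule's vibrations keep at absolute zero; a barrier takes in its change from starting point to saddle point. A correction of -1.6 kcal/mol leads from 17.2 kcal/mol in electronic energy to 15.6 kcal/mol with zero-point energy. Four in five of 53 counted reactions of the class show a correction from -2.4 kcal/mol to -1.7 kcal/mol, median -2.0 kcal/mol. Taking 2.0 kcal/mol off the electronic barrier of each of these reactions gave the one with zero-point energy to within 0.4 kcal/mol in at least four cases in five: the margin to keep. Here: 17.2 kcal/mol less 2.0 kcal/mol leaves 15.2 kcal/mol, against 15.6 kcal/mol computed: 0.4 kcal/mol apart, inside the margin.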